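In `N#C[C:7](=O)[CH2:8][C:9]#[CH:3]>>N#C[C:7](=O)[CH:3]=[C:9]=[CH2:8]`, C7-C3 forms and C7-C8 breaks. Its class: steps of two public data sets, computed anew, in which bonds between the same elements form, break and change their order in the same pattern. The reactant is an open chain. C7 is a carbonyl carbon: it carries a double bond to oxygen, a single bond to the carbon of the cyano group and a single bond to C8. C8 is a methylene carbon with two hydrogens, set between C7 and C9. C9 carries no hydrogen and is joined to C3 by a triple bond, and C3 is the terminal alkyne carbon with one hydrogen. The molecule is an acyl cyanide with a propargyl group on the carbonyl carbon. Neither the cyano group nor the carbonyl oxygen is among the atoms whose bonds change, and both stay on C7 throughout. The three carbons C8, C9 and C3 form the chain along which C7 travels: it is attached to one end of that chain in the reactant and to the other end in the product. The hydrogens stay where they are drawn, two on C8 and one on C3. Two further bonds change with the shift of C7. C8-C9, a single bond in the reactant, rises to a double bond. C9-C3, a triple bond in the reactant, is a double bond in the product. At the transition state the reacting atoms C7, C8, C9 and C3 form a ring of four atoms. The product is an allene: C8 is now a methylene end, C9 carries two double bonds, and C3 bears the acyl carbon C7 and one hydrogen. Counted from the minimum at the reactant end of the path: electronic energies, gas phase, geometries from B3LYP-D3(BJ)/def2-SVP throughout. This step's barrier reads 59.8 kcal/mol at B3LYP/def2-SVP and 58.8 kcal/mol at B3LYP-D3(BJ)/def2-SVP, a move by -1.0 kcal/mol. Of its class 32 steps are computed alike: for them that move has a median of -0.9 kcal/mol, and eight of ten lie between -1.7 kcal/mol and -0.5 kcal/mol: this step lies inside that span. What to allow for on a next step of this class computed alike: 0.8 kcal/mol around the barrier at B3LYP/def2-SVP with the class's median added, as in eight of ten or more of these steps. For this step the sum is 58.9 kcal/mol and the barrier at B3LYP-D3(BJ)/def2-SVP 58.8 kcal/mol: 0.1 kcal/mol apart, within the allowance; taken as it is, the barrier at B3LYP/def2-SVP misses that at B3LYP-D3(BJ)/def2-SVP by 1.0 kcal/mol; this step is itself among the 32 steps counted.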